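Which bonds, named by their atom labels, have to be made and broken in `O=C1CC[N+:4](=[CH2:2])[N-:8]1.C=CC[CH:1]=[CH2:6]>>C=CC[C@@H:1]1[N:8]2C(=O)CC[N:4]2[CH2:2][CH2:6]1`?

The step drawn here, read from left to right, is a 1,3-dipolar cycloaddition of an azomethine imine to an alkene.

C2-C6 forms, and N8-C1 forms. C2-N4 drops to a single bond, and C6-C1 drops to a single bond.

What is each molecule? The azomethine imine is a five-membered ring of N4, N8, a carbonyl carbon and two methylene carbons. N4 carries the positive formal charge and a double bond to C2, which stands outside the ring. N8 carries the negative formal charge and is bonded to N4 and to the carbonyl carbon. The alkene is an open chain of five carbons with a double bond at each end, and the one that reacts lies between C1 and C6.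

What sits at the reacting atoms? C2 and C6 are methylene ends, each with two hydrogens. C1 carries one hydrogen and the allyl group.

What does the product look like? C2, C6, C1, N8 and N4 make up a new five-membered ring, which shares the bond between the two nitrogens with the old ring. Both nitrogens are neutral as drawn, and C1 is a stereocentre.

The geometries are those optimised in the gas phase, and a solvent model enters by single-point energies on them; each barrier stands above the separated molecules; all barriers rest on electronic energies from B3LYP-D3(BJ)/def2-SVP. This step's barrier is 3.1 kcal/mol in the gas phase and 7.0 kcal/mol in a conductor-like polarizable continuum model of acetonitrile, and the shift is +3.9 kcal/mol. Among the steps counted for the class, 221 in all, eight of ten shifts lie from +1.4 kcal/mol to +5.1 kcal/mol, around a median of +3.0 kcal/mol; this step, itself counted, lies within that span. As for a further step of this class, its barrier in the gas phase plus 3.0 kcal/mol stands for the one in the conductor-like model of acetonitrile, plus or minus 2.1 kcal/mol (so far does the span reach from its median); the margin is as wide as the shift scatters in the class and says nothing of a model's accuracy; more than half of the median shift is margin here (2.1 kcal/mol of 3.0 kcal/mol): the direction carries to a further step, the size much less so. Worked through for this step, 3.1 kcal/mol plus 3.0 kcal/mol equals 6.1 kcal/mol, and the calculation in the conductor-like model of acetonitrile has 7.0 kcal/mol, so that 0.9 kcal/mol lies between the two, inside the margin; with nothing added the gap would be 3.9 kcal/mol.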